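Only the structures lay before the forecaster, with the bonds that change, the level of theory, the medium and the question asked; no number of the calculation lay before it. The reaction as drawn is `CC(=O)[CH:4]=[N+:6]=[N-:7].CCC[C:9]#[C:5]C>>CCC[C:9]1=[C:5](C)[N:7]=[N:6][C@@H:4]1C(C)=O`. As drawn, from left to right, this step is a 1,3-dipolar cycloaddition of a diazo compound to an alkyne. Partner A is `CC(=O)[CH:4]=[N+:6]=[N-:7]`, which bears C4, N6 and N7, and partner B is `C[C:5]#[C:9]CCC`, which bears C5 and C9. Partner A carries an acetyl group on C4, and its chain of C4, N6 and N7 ends at N7. Partner B has a triple bond between C9 and C5, with a propyl group on C9 and a methyl group on C5. Two bonds form, C4-C9 and N7-C5. They link the ends of the chain to the two carbons of the triple bond, so a ring of five atoms closes: C4, N6, N7, C5 and C9. C4-N6 drops to a single bond and C9-C5 to a double bond, and in the product C4 carries a hydrogen, the acetyl group and C9.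

The forecaster reasoned that the acetyl group would lower the frontier orbitals of partner A. It expected the filled orbital of partner B to interact chiefly with the empty orbital of partner A. The forecaster mistook C4 for the more electrophilic end of partner A, though in a diazo compound that end is the terminal nitrogen, and it judged that N7 would be the less committed end. It thought that alkyl groups alone would leave the triple bond neither activated nor strongly polarized. The forecaster argued that the s-trans geometry would give up a small electrostatic stabilization, and it expected that loss to raise the path a little. The forecaster concluded that these points would fix the height of the barrier. For the geometry, it expected C4 to engage the triple bond first, and it expected N7-C5 to be the longer of the two forming bonds. The forecaster judged that an unactivated alkyne and a strongly exothermic step would keep the transition state from being late, and it concluded that the transition state would be central.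

Now the calculated path. The path has a single stage. The optimised transition state has C4-C9 measuring 2.28 Å at the transition state. The forecast of 2.25 Å for C4-C9 was 0.03 Å too short, which counts as a hit. At the nitrogen end of the ring, the same structure has N7-C5 measuring 2.20 Å. The forecast of 2.55 Å for N7-C5 was 0.35 Å too long. The product `CCC[C:9]1=[C:5](C)[N:7]=[N:6][C@@H:4]1C(C)=O` closes the ring with C4-C9 measuring 1.50 Å at the product end of the path and N7-C5 measuring 1.43 Å.

How far have the bonds come at the saddle point? For this question, by bond order is meant the Wiberg bond order in the IAO basis, by charge the IAO charge, at B3LYP-D3(BJ)/def2-SVP. The bond order of C4-C9 at the transition state, 0.29, and that of N7-C5, 0.30, are about the same. The bonds within the two partners show C4-N6 with a bond order of 1.25 at the transition state, C9-C5 with a bond order of 2.44 and N6-N7 with a bond order of 2.27. C4-C9 has covered 29% of the way to its product bond order, and N7-C5 has covered 27% of the way to its product bond order. The two forming bonds have made 28% of their change in bond order on average. The blind forecast that the transition state would be central does not hold: this is an early transition state.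

The energies of the step remain. Unless the sentence names something else, read every energy as enthalpy at ωB97M-V/def2-TZVP on geometries from B3LYP-D3(BJ)/def2-SVP in the gas phase and every barrier as measured from the complex of the two partners. The ring closure as a whole comes with a reaction energy of -41.2 kcal/mol at ωB97M-V/def2-TZVP//B3LYP-D3(BJ)/def2-SVP in the gas phase, in enthalpy, between the minima at the two ends of the path. Between the two ends stands a barrier of 25.3 kcal/mol at ωB97M-V/def2-TZVP//B3LYP-D3(BJ)/def2-SVP in the gas phase, in enthalpy, above the complex of the two partners. The blind forecast of 23.0 kcal/mol for the barrier in enthalpy above the complex of the two partners at ωB97M-V/def2-TZVP//B3LYP-D3(BJ)/def2-SVP in the gas phase was 2.3 kcal/mol too low.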